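`Br[C:9]([CH:5]=[CH2:2])=[CH2:1].CC(C)(C)[C:7](c1ccccc1)=[S:3]`

Two bonds have to be made, C2-C7 and C1-S3, in the reaction `Br[C:9]([CH:5]=[CH2:2])=[CH2:1].CC(C)(C)[C:7](c1ccccc1)=[S:3]>>CC(C)(C)[C@@:7]1(c2ccccc2)[CH2:2][CH:5]=[C:9](Br)[CH2:1][S:3]1`. As drawn, from left to right, this step is a hetero-Diels-Alder reaction of a diene with a thiocarbonyl compound. The diene, `Br[C:9]([CH:5]=[CH2:2])=[CH2:1]`, is a chain of four carbons: C1 and C2 are its two methylene ends, C9 and C5 its inner carbons, joined by a single bond, with the double bonds C9-C1 and C2-C5 on either side. A bromine atom sits on C9, and C5 carries one hydrogen. The thiocarbonyl compound, `CC(C)(C)[C:7](c1ccccc1)=[S:3]`, has the carbon-sulfur double bond C7-S3, and C7 carries a tert-butyl group and a phenyl ring. The methylene end C2 meets C7, the carbon of the thiocarbonyl group, and the methylene end C1, on the bromine-bearing carbon, meets the sulfur atom S3. Nothing is severed outright in the drawing; three double bonds give way instead. C2-C5 drops to a single bond, C9-C1 drops to a single bond, and C7-S3 drops to a single bond, while C5-C9 rises to a double bond. The product, `CC(C)(C)[C@@:7]1(c2ccccc2)[CH2:2][CH:5]=[C:9](Br)[CH2:1][S:3]1`, contains a new ring of six atoms, one sulfur and five carbons. In it C7 bears the tert-butyl group, the phenyl ring, S3 and C2, and is drawn with a defined configuration. Barriers from the separated molecules, in electronic energy, in the gas phase, on geometries optimised at B3LYP-D3(BJ)/def2-SVP. The transition state computed for this step is the endo one; the exo one lies lower in energy. Between B3LYP/def2-SVP and B3LYP-D3(BJ)/def2-SVP this step's barrier moves by -14.5 kcal/mol: from 24.0 kcal/mol to 9.5 kcal/mol. Computed alike, 148 steps of its class show a median move of -12.4 kcal/mol; between -14.7 kcal/mol and -9.6 kcal/mol fall eight of ten moves: this step lies inside that span. On a next step computed alike the B3LYP/def2-SVP barrier and the class's median together estimate the barrier that B3LYP-D3(BJ)/def2-SVP would give, allowance 2.8 kcal/mol: the sum lay that near in eight of ten or more of the steps counted. With nothing added this step's barriers at B3LYP/def2-SVP and at B3LYP-D3(BJ)/def2-SVP lie 14.5 kcal/mol apart; after the median is added the sum, 11.6 kcal/mol, stands 2.1 kcal/mol away, within the allowance. This step does not belong to the 148 steps counted.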